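`C[C:3](=O)[N:2](C)/[C:6](C)=[N:1]/c1ccoc1`

An acetyl group and a methyl group sit on N2 of the reactant `C[C:3](=O)[N:2](C)/[C:6](C)=[N:1]/c1ccoc1`; the carbonyl carbon of that acetyl group is C3, which also bears the carbonyl oxygen and a methyl group. N2 is joined by a single bond to C6, the amidine carbon, which carries a further methyl group and a double bond to N1. N1 bears a furan ring, attached through a ring carbon one atom removed from the ring oxygen. The step as drawn is `C[C:3](=O)[N:2](C)/[C:6](C)=[N:1]/c1ccoc1>>C[C:3](=O)[N:1](c1ccoc1)/[C:6](C)=[N:2]/C`. As drawn, from left to right, this step is a 1,3-shift of an acyl group between the two nitrogens of an amidine. N1 and N2 share C6 as their common neighbour, and C3 is the atom that changes partner. The bond C3-N2 breaks and a new bond C3-N1 forms. N2-C6 rises to a double bond, and C6-N1 drops to a single bond. The product `C[C:3](=O)[N:1](c1ccoc1)/[C:6](C)=[N:2]/C` has the acetyl group on N1, beside the furan ring and C6, while N2 bears its methyl group and the new double bond to C6. The geometries come from B3LYP-D3(BJ)/def2-SVP; the barriers, electronic energies in the gas phase, count from the reactant at its lowest located minimum. This step's barrier reads 33.8 kcal/mol at M06-2X/def2-TZVP and 31.8 kcal/mol at ωB97M-V/def2-TZVP, a move by -2.0 kcal/mol. Of its class 76 steps are computed alike: for them that move has a median of -1.8 kcal/mol, and eight of ten lie between -2.2 kcal/mol and -1.3 kcal/mol: this step lies inside that span. For a next step computed alike expect the barrier at ωB97M-V/def2-TZVP within 0.5 kcal/mol of its barrier at M06-2X/def2-TZVP plus the class's median: it held in eight of ten or more of these steps. If nothing is added, this step's barrier at M06-2X/def2-TZVP is 2.0 kcal/mol off the one at ωB97M-V/def2-TZVP; once the median is added the distance is 0.2 kcal/mol (the sum: 32.0 kcal/mol): within the allowance. This step is itself among the 76 steps counted.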